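Student: Looking at `c1ccc([C:3]2=[N:7][C@@H:4](c3ncco3)[CH2:2]2)cc1>>c1ccc([C:3](/[N:7]=[CH:4]/c2ncco2)=[CH2:2])cc1`, how far along its path does the saddle point of this step lie, and does it stand where its relatives stand?

Tutor: Start with the bonds, by their labels: C2-C4 breaks, no bond forms between atoms that were apart, and C2-C3, N7-C4 and C3-N7 stay joined and change their order.

The step drawn here, read from left to right, is a four-electron ring opening of a 1-azetine.

Let us walk through the drawn structures atom by atom. The reactant, `c1ccc([C:3]2=[N:7][C@@H:4](c3ncco3)[CH2:2]2)cc1`, holds a four-membered ring of three carbons and one nitrogen. Going round that ring, C3 carries a double bond to N7. N7 is singly bonded to C4, C4 is singly bonded to the methylene carbon C2, and C2 is singly bonded to C3.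

Now the groups on those atoms. C3 bears a phenyl ring and no hydrogen. C4 bears one hydrogen and an oxazole ring, attached through the oxazole carbon that lies between its oxygen and its nitrogen. C2 bears two hydrogens and no other group. N7 bears nothing beyond its two neighbours in the ring. The bond that breaks therefore joins the bare methylene carbon to the carbon that holds the oxazole ring, and the phenyl ring stands on the atom across the ring from C4.

Next, the changes along the chain that remains. With C2-C4 broken, the ring is open and the atoms run in the order C2, C3, N7, C4. C3-N7 drops to a single bond. C2-C3 rises to a double bond. N7-C4 rises to a double bond.

That brings us to the product, `[CH2:2]=[C:3](/[N:7]=[CH:4]/c1ncco1)c1ccccc1`, an open chain. Its end is the methylene carbon C2, doubly bonded to C3, which keeps the phenyl ring. C3 is singly bonded to N7, and N7 is doubly bonded to C4, which keeps its hydrogen and its oxazole ring. The two double bonds of the chain stand on either side of N7.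

At B3LYP-D3(BJ)/def2-SVP in the gas phase: electronic energies, counted from the minimum at the reactant end of the path; a bond's progress is the share made of its change in Wiberg bond order between the path's two ends.

The step has a barrier of 29.2 kcal/mol and a reaction energy of -5.8 kcal/mol.

The saddle point has C2-C4 at 2.11 Å (bond order 0.55).

46%: so far the breaking bond has come at the saddle point; over 284 steps of the class, computed alike, the median is 46%, and the middle eight tenths run from 44% to 50%: this step lies inside that span.

Up to a reaction energy of -6.2 kcal/mol, their median, these steps make up the more downhill half, with saddle points at a median of 45%; the other half at 47%: in this class the bonds have come less far at the saddle points of the more downhill steps; this step is of the less downhill half.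

Beside two other classes computed alike, from the most downhill on, each with its median reaction energy and the median of how far the bonds have come at its saddle points: 65 steps of the kind a loss of carbon dioxide from a dioxazolone to an isocyanate (the Lossen type): -46.0 kcal/mol, 45%; 32 steps of the kind a cycloreversion of a primary ozonide to a carbonyl oxide and a carbonyl compound: -10.1 kcal/mol, 54%; this step's own class, 284 steps: -6.2 kcal/mol, 46%.

On a next step of this step's class allow for 4 points to either side of the class's median: eight of ten or more of its steps lie within that; less far the more downhill that next step is.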